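`CO[C:8]([O:9][CH2:5][C:3](O[Si](C)(C)C)=[CH2:6])=[S:2]>>CO[C:8](=[O:9])[S:2][CH2:6][C:3](O[Si](C)(C)C)=[CH2:5]`

`CO[C:8]([O:9][CH2:5][C:3](c1cccc(F)c1)=[CH2:6])=[S:2]>>CO[C:8](=[O:9])[S:2][CH2:6][C:3](c1cccc(F)c1)=[CH2:5]`

Taken from left to right as drawn, the one reaction is a [3,3] rearrangement of an O-allylic thiono compound to the S-allylic thiolo compound, drawn as one step and so is the other.

One group is all that separates the two structures: the trimethylsiloxy member has a trimethylsiloxy group where the 3-fluorophenyl member has a 3-fluorophenyl group. The rest of the two schemes is drawn alike, so one description of the skeleton serves for both. On the left-hand side stands an allyl unit of three carbons, C5, C3 and C6, with its double bond between C3 and C6 and its methylene C5 tied to O9. O9 in turn is attached to C8, and C8 carries the doubly bonded sulfur S2. On the right-hand side the allyl unit hangs from C8 through sulfur, by its other end C6, and O9 is a carbonyl oxygen.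

S2-C6 is a new bond, and O9-C5 is lost. C8-O9 rises to a double bond, S2-C8 drops to a single bond, C5-C3 rises to a double bond and C3-C6 drops to a single bond.

The changed group stands on C3 on both sides of each reaction. That puts it on an atom whose bonds change, the centre carbon of the allyl unit, bonded to both C5 and C6. The trimethylsiloxy group is joined to C3 through its oxygen, the 3-fluorophenyl group through a ring carbon. The silicon and the fluorine stand further off, beyond the atom that joins each group to C3.

A difference of 1.0 kcal/mol or less is too close to call; above that, the lower reaction energy is the more negative or less positive one; neither kind of energy has structures of its own: structures and harmonic frequencies are those of B3LYP-D3(BJ)/def2-SVP; one definition serves both members: right-hand side less left-hand side, taken between the reactant and the product, each at its lowest located minimum; the four reaction energies are computed at B3LYP-D3(BJ)/def2-SVP for the gas phase; in the free energies the temperature is 298.15 K and each molecule is an ideal gas at 1 atm.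

The trimethylsiloxy member's reaction energy in electronic energy amounts to -17.1 kcal/mol, the 3-fluorophenyl member's to -15.1 kcal/mol; the difference comes to 2.0 kcal/mol, and the lower value belongs to the trimethylsiloxy member.

The trimethylsiloxy member has a reaction energy of -17.1 kcal/mol in free energy, the 3-fluorophenyl member one of -15.7 kcal/mol: a difference of 1.4 kcal/mol, and the trimethylsiloxy member lies lower.

On paper, the 3-fluorophenyl member's reaction forwards and the trimethylsiloxy member's backwards add up to an exchange, whose energy is the 3-fluorophenyl member's reaction energy less the trimethylsiloxy member's.

The trimethylsiloxy member's reaction energy shifts by 0.0 kcal/mol between electronic energy and free energy; the 3-fluorophenyl member's shifts by -0.6 kcal/mol; the difference was +2.0 kcal/mol and becomes +1.4 kcal/mol: a change of 0.6 kcal/mol.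

Within the class (143 counted pairs from 121 reactions), this change of the kind of energy shifts a reaction energy by 0.8 kcal/mol and the difference within a pair by 0.5 kcal/mol, median sizes; in eight pairs out of ten the difference changes by at most 1.2 kcal/mol; for the 64 pairs that can be ranked in electronic energy, the ranking in free energy is the same in 47, reversed in 1 and too close to call in 16; that count includes this pair.

If the pair is a new one of this class, the difference in electronic energy is kept as the estimate in free energy, with 1.2 kcal/mol either way covering eight cases out of ten; the ranking is kept in 47 of 64 ranked pairs; the 0.5 kcal/mol of a difference compares with 0.8 kcal/mol for a reaction energy on its own: larger, though not double; whether the harmonic treatment is right in itself, these counts do not say.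

For this pair the rule is off by 0.6 kcal/mol, a miss within the 1.2 kcal/mol that covers eight pairs in ten; and the trimethylsiloxy member keeps the lower reaction energy from electronic energy to free energy.

How often such an estimate holds was counted on some computed cases of the class; for further cases it may hold less often.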